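Start with the groups on the reacting atoms as drawn in `[C-:5]#[O+:7].N/[C:1](=N/O)[NH:6]O>>N/[C:1](=N/O)[C:5](=[O:7])[NH:6]O`. A class here gathers steps in which the same bonds change; in this step a carbon-carbon bond forms, a carbon-nitrogen bond forms, a carbon-nitrogen bond breaks and a carbon-oxygen triple bond becomes a double bond; its fellow members are steps that start from two molecules, from a public data set, recomputed here. In the steps of one class the same bonds change and the same ones share an atom; the members have at most 10 non-hydrogen atoms. What do you see on C1? It carries three nitrogen atoms: an amino group, a hydroxyimino group joined through a double bond, and N6. And what sits on N6? It bears one hydrogen and a hydroxyl group, and its single bond to C1 is the one under attack in this step. The other molecule is carbon monoxide, with the formal negative charge on C5 and the formal positive charge on O7. Which bonds change, then? C1-N6 breaks, C1-C5 forms and N6-C5 forms, and the triple bond of the class description is C5-O7. You can picture carbon monoxide entering the C1-N6 bond. What do the atoms of the ring do at the saddle point? There C1, C5 and N6 form a ring of three atoms, and O7 lies outside it. And what is new in the product? C5 is now a neutral carbonyl carbon that links C1 to N6, and the formal charges are gone.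

Counted from the separated molecules: electronic energies, gas phase, geometries from B3LYP-D3(BJ)/def2-SVP throughout. From B3LYP-D3(BJ)/def2-SVP to ωB97M-V/def2-TZVP this step's barrier goes from 55.0 kcal/mol to 66.2 kcal/mol: by +11.2 kcal/mol. Among the 68 steps of its class computed alike the median move is +8.7 kcal/mol; between +6.4 kcal/mol and +11.5 kcal/mol lie eight of ten: this step lies inside that span. The barrier at ωB97M-V/def2-TZVP of a next step computed alike is estimated by its barrier at B3LYP-D3(BJ)/def2-SVP with the class's median added, give or take 2.8 kcal/mol: it held in eight of ten or more of these steps. Left as it stands, this step's 55.0 kcal/mol at B3LYP-D3(BJ)/def2-SVP lies 11.2 kcal/mol from its barrier at ωB97M-V/def2-TZVP; once the median is added the distance is 2.5 kcal/mol (the sum: 63.7 kcal/mol): within the allowance. The 68 steps counted include this step.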